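Which bonds must be made and broken in the step `FC(F)(F)[C:4]([CH:9]=[C:3]=[O:10])=[O:2].C[CH:5]=[O:1]>>C[C@@H:5]1[O:2][C:4](C(F)(F)F)=[CH:9][C:3](=[O:10])[O:1]1`, and how does this step stand within its class?

The step drawn here, read from left to right, is a [4+2] cycloaddition of an alpha-oxoketene with a carbonyl compound to a 1,3-dioxin-4-one.

Two bonds form: O2-C5 joins the ketone oxygen of the alpha-oxoketene to the carbonyl carbon of the aldehyde, and C3-O1 joins the ketene carbon to the aldehyde oxygen. No link between two atoms is lost outright; what goes is double-bond character. C4-O2 drops to a single bond, C9-C3 drops to a single bond, and C5-O1 drops to a single bond. C4-C9, a single bond in the alpha-oxoketene, rises to a double bond.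

On the left stand two molecules. In the alpha-oxoketene, C4 carries a trifluoromethyl group, C9 carries one hydrogen and lies between C4 and C3, and C3 ends the chain with O10. In the aldehyde, C5 carries a methyl group and one hydrogen. On the right stands one molecule, `C[C@H:5]1[O:1][C:3](=[O:10])[CH:9]=[C:4](C(F)(F)F)[O:2]1`, a six-membered ring made up of C5, O2, C4, C9, C3 and O1. In this ring O10 is a carbonyl oxygen outside the ring on C3, and C5, bonded to both ring oxygens, is a drawn stereocentre.

The geometries come from B3LYP-D3(BJ)/def2-SVP and stay the same at both levels; by reaction energy is meant the difference between the separate, relaxed molecules of the two sides; the energies are electronic, in the gas phase.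

At B3LYP/def2-SVP this step's reaction energy is -28.7 kcal/mol; at B3LYP-D3(BJ)/def2-SVP it is -33.4 kcal/mol; that is a shift of -4.7 kcal/mol.

For this class (473 counted steps), the shift has a median of -6.1 kcal/mol, eight of ten from -7.6 kcal/mol to -4.3 kcal/mol; this step is among those counted and lies inside that span.

With a further step of this class in hand, the class's rule gives that step's reaction energy at B3LYP-D3(BJ)/def2-SVP as the one at B3LYP/def2-SVP less 6.1 kcal/mol; 1.8 kcal/mol is the margin, as far as that span reaches from the median; it is the shift's spread that the margin measures: how near either level comes to the true value is another matter.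

Applied to this step, the rule turns -28.7 kcal/mol into -34.8 kcal/mol (less 6.1 kcal/mol); the value computed at B3LYP-D3(BJ)/def2-SVP is -33.4 kcal/mol, 1.4 kcal/mol away, inside the margin.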